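Question: which bonds change in `[H]/N=[C:8](\N)[N:5](C)[CH2:4][N:6](C)C>>C[N:5]=[CH2:4].[H]/N=[C:8](\N)[N:6](C)C`, and where does the barrier of this step stand among the steps of its kind? This step is classed by the bonds that change in it: a carbon-nitrogen bond forms, two carbon-nitrogen bonds break and a carbon-nitrogen single bond becomes a double bond; the other members are steps that start from one molecule, taken from a public data set and computed anew, that share this pattern. The sorting looks at the changing bonds and at which of them share an atom, at nothing beyond in the molecule; the members hold up to 10 non-hydrogen atoms. N6-C8 has to be made, N5-C8 and C4-N6 have to be broken, and C4-N5 rises to a double bond. The reactant is a single neutral molecule, a guanidine with a substituted nitrogen. Its central carbon, C8, bears three nitrogens: an imine nitrogen with one hydrogen, an amino nitrogen with two hydrogens, and N5. N5 carries a methyl group and joins C8 to the methylene carbon C4. C4 is also bonded to N6, and N6 carries two methyl groups. As drawn, N5 and N6 each have three bonds to carbon and no bond to hydrogen. At the saddle point the reacting atoms C4, N5, C8 and N6 form a ring of four atoms. The step splits one molecule into two. In the guanidine product C8 now bears N6 with its two methyl groups, and the other product is an imine in which N5, with its methyl group, is doubly bonded to the methylene carbon C4. Counted from the minimum at the reactant end of the path: electronic energies, gas phase, geometries from B3LYP-D3(BJ)/def2-SVP throughout. This step's barrier reads 59.3 kcal/mol at M06-2X/def2-TZVP and 58.3 kcal/mol at ωB97M-V/def2-TZVP, a move by -1.0 kcal/mol. The class's own record, 162 steps computed alike: a median move of -1.2 kcal/mol, eight of ten from -1.9 kcal/mol to -0.5 kcal/mol: this step lies inside that span. The barrier at ωB97M-V/def2-TZVP of a next step computed alike is estimated by its barrier at M06-2X/def2-TZVP with the class's median added, give or take 0.7 kcal/mol: eight of ten or more of the counted steps lay inside. With nothing added this step's barriers at M06-2X/def2-TZVP and at ωB97M-V/def2-TZVP lie 1.0 kcal/mol apart; adding the median gives 58.1 kcal/mol and leaves 0.2 kcal/mol: within the allowance. This step belongs to the 162 steps counted.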